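Look at the chain with me. The forecaster thought at once of a ring closure. It reasoned that the lone pair on the hydrazone nitrogen would attack the terminal nitrogen of the diazo group. You can read the frame of that off the drawing yourself: in `C/[C:9](=[N:6]\N)[C:7](N)=[N+:5]=[N-:2]` the five atoms N6, C9, C7, N5 and N2 stand in a row, and in `C[c:9]1[n:6](N)[n:2][n:5][c:7]1N` they make a ring of five.

Which bond has to be made? Only one, N6-N2, which forms as the ring closes.

How did the forecast go on from there? The forecaster reasoned that the amino group on C7 would feed electron density into the diazo unit, and that this should make the terminal nitrogen a less eager acceptor. The forecaster judged that the barrier should go up somewhat from this. The amino group on N6 was thought to be a donor to the attacking atom, and the methyl group was thought to be a spectator. The forecaster concluded that the closure should stay easy.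

And the place of the transition state? The forecaster expected a strongly exothermic step. It reasoned that the product would win stabilization in its ring and a strong bond between two nitrogens. The forecaster inferred that the saddle point should look like the reactant, and that the new contact should still be long there.

Now you turn to the calculation, geometry before energy. At the saddle point the calculation gives an N6-N2 distance of 2.26 Å at the transition state, and in the closed ring it gives an N6-N2 distance of 1.34 Å at the product end of the path. As for the course of the closure, the path runs in one stage.

How far has the new bond come at the saddle point? A convention is needed here: by bond order is meant the Wiberg bond order in the IAO basis, by charge the IAO charge, at B3LYP-D3(BJ)/def2-SVP. The calculation finds N6-N2 with a bond order of 0.29 at the transition state, and N6-N2 has made 19% of its change in bond order. The neighbours in the ring are N6-C9 with a bond order of 1.66, C7-C9 with a bond order of 1.12 and N2-N5 with a bond order of 2.17.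

What about the charges on the two atoms that meet? The calculation puts N6 with a charge of -0.23 e at the reactant end of the path and N2 with a charge of -0.12 e. At the top of the path it gives N6 with a charge of -0.20 e at the transition state and N2 with a charge of -0.07 e.

How high is the climb? You need the convention for the energies: barriers are counted from the minimum at the reactant end of the path; unless something else is named they are given in electronic energy, in the gas phase, at ωB97M-V/def2-TZVP//B3LYP-D3(BJ)/def2-SVP. The calculation gives an 8.7 kcal/mol barrier in electronic energy above the minimum at the reactant end of the path at ωB97M-V/def2-TZVP//B3LYP-D3(BJ)/def2-SVP in the gas phase. For the whole step it gives a reaction energy of -29.3 kcal/mol in electronic energy between the minima at the two ends of the path at ωB97M-V/def2-TZVP//B3LYP-D3(BJ)/def2-SVP in the gas phase.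

Now go through the forecast item by item. On the place of the saddle point: the blind forecast that the transition state would be early holds: the saddle point is early. On the length of the new contact: the blind forecast of 2.05 Å for N6-N2 at the transition state came out 0.21 Å too short. On the height: the blind forecast of 14.0 kcal/mol for the barrier in electronic energy above the minimum at the reactant end of the path at ωB97M-V/def2-TZVP//B3LYP-D3(BJ)/def2-SVP in the gas phase came out 5.3 kcal/mol too high.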